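`C=[C:9]1C[CH:2]=[C:1](O)[O:8]1`

The ring of atoms in which the bonds change has four members at the saddle point, C9, C2, C1 and O8, and the step as drawn is `C=[C:9]1C[CH:2]=[C:1](O)[O:8]1>>C=[C:9]1C[CH:2]1[C:1](O)=[O:8]`. Sorted by what happens to the bonds, this step stands with steps that start from one molecule, from a public data set, recomputed at one level, in which likewise a carbon-carbon bond forms, a carbon-oxygen bond breaks, a carbon-oxygen single bond becomes a double bond and a carbon-carbon double bond becomes a single bond. For the class it counts which bonds change and which of them share an atom, nothing else in the molecule; no member has more than 10 non-hydrogen atoms. The reactant is a single neutral molecule built on a five-membered ring of one oxygen and four carbons. Going round that ring from O8, the atoms are C1, C2, an unlabelled ring methylene carbon and C9, which closes back onto O8. C1 carries a hydroxyl group and has a double bond to C2, and C2 bears one hydrogen. C9 carries an exocyclic methylene group. C9 and C2 are both joined to the ring methylene carbon. C9-C2 forms between these two carbons. C9-O8 breaks, and the oxygen ring is gone. C1-O8 rises to a double bond, and C1-C2 drops to a single bond. New in the product is a three-membered carbon ring made of C9, C2 and the methylene carbon between them. C2 now bears a carboxylic acid group, whose carbon is C1 and whose carbonyl oxygen is O8, and C9 now has only carbon neighbours. The two barriers told here count from the minimum at the reactant end of the path; in this class one molecule passes through the saddle point; all at B3LYP-D3(BJ)/def2-SVP, geometries and harmonic frequencies too, as an ideal gas at 298.15 K and 1 atm. To the electronic barrier are added the changes in zero-point energy and thermal enthalpy and the entropy term, which is minus the temperature times the change in entropy. The electronic barrier of this step, 57.8 kcal/mol, becomes 54.8 kcal/mol in free energy: the correction amounts to -3.0 kcal/mol. Taken alone the entropy term amounts to -0.4 kcal/mol; with one molecule, translation is kept and rotation nearly so, and what changes is vibration. 79 steps of the class are counted: their median correction is -1.8 kcal/mol, and four of five run from -3.5 kcal/mol to -0.3 kcal/mol; this step's correction lies inside that range. Taking 1.8 kcal/mol off the electronic barrier of each of these steps gave the one in free energy to within 1.7 kcal/mol in at least four cases in five: the margin to keep. On this step the rule predicts 56.0 kcal/mol, the calculation finds 54.8 kcal/mol, 1.2 kcal/mol away, inside the margin.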